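On first seeing `C[CH:2](C)[N+:7](N[O-:9])=[O:8]` and `C[CH:2](C)[O:9]N[N:7]=[O:8]`, the forecaster thought of an alkyl shift along a chain of three atoms. The drawn structures say this much. C2 is the isopropyl carbon and bears two methyl groups. In the reactant it is bonded to N7, which carries a formal positive charge and a double bond to O8. O9 carries the formal negative charge and sits two atoms from N7, with one nitrogen between them. C2-N7 breaks and C2-O9 forms, and the product is drawn without formal charges.

The forecaster reasoned that a migrating carbon of this kind could not keep good overlap with both partners at once. It pictured C2 as largely detached from N7 and from O9 at the saddle point, and it thought that the arrangement would look like a tight pair of an isopropyl cation and its anion. The two methyl groups were expected to stabilise positive charge on C2. The forecaster judged the cationic nitrogen a fair leaving group, and it judged the anionic oxygen a good acceptor. Both features were expected to bring the cost down from what the forecaster thought it would otherwise be.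

On the position of the saddle point the forecaster argued from two sides. The loss of the formal charges should make the step run downhill, and that should keep the transition state from lying much past the midpoint. The cyclic arrangement and the cationic loosening should stretch both distances. The forecaster concluded that the two lengths would be almost equal and that the saddle point would be central. For the barrier, the forecaster thought that ion-pair character without a surrounding medium would be costly, and it expected the secondary carbon and the charged partners to temper that cost.

Geometry is the natural place to begin with the calculation. The bond that is given up starts with C2-N7 measuring 1.49 Å at the reactant end of the path, and the optimised saddle point has C2-N7 measuring 2.29 Å at the transition state. The forecast of 2.15 Å for C2-N7 came out 0.14 Å too short, which counts as a hit. For the bond that is made, the same structure shows C2-O9 measuring 2.25 Å, to be set beside C2-O9 measuring 1.46 Å at the product end of the path. On this second distance, the blind forecast of 2.10 Å for C2-O9 at the transition state came out 0.15 Å too short, which counts as a hit.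

How far each bond has come is a question of bond order. Throughout, by bond order is meant the Wiberg bond order in the IAO basis, by charge the IAO charge, at B3LYP-D3(BJ)/def2-SVP. The saddle point carries a C2-N7 bond order of 0.25 at the transition state and a C2-O9 bond order of 0.31. Expressed as progress, C2-N7 stands at 73% of its change in bond order, whereas C2-O9 stands at 34% of its change in bond order. In the calculation the two forming and breaking bonds have made 53% of their change in bond order on average. As to where the saddle point lies on the path, the blind forecast that the transition state would be central holds: this is a central transition state.

The energies remain. A note on convention is needed here: what follows is electronic energy at ωB97M-V/def2-TZVP on geometries from B3LYP-D3(BJ)/def2-SVP in the gas phase wherever nothing else is named, with each barrier counted from the minimum at the reactant end of the path. The two ends of the path are separated by a reaction energy of -8.5 kcal/mol in electronic energy between the minima at the two ends of the path at ωB97M-V/def2-TZVP//B3LYP-D3(BJ)/def2-SVP in the gas phase. Two other functionals were applied to the same geometries, and they yield a barrier in electronic energy above the minimum at the reactant end of the path at B3LYP-D3(BJ)/def2-SVP in the gas phase that comes to 48.8 kcal/mol and a barrier in electronic energy above the minimum at the reactant end of the path at M06-2X/def2-TZVP//B3LYP-D3(BJ)/def2-SVP in the gas phase that comes to 53.7 kcal/mol. The reference treatment returns a barrier in electronic energy above the minimum at the reactant end of the path at ωB97M-V/def2-TZVP//B3LYP-D3(BJ)/def2-SVP in the gas phase that comes to 50.5 kcal/mol. The blind forecast of 38.0 kcal/mol for the barrier in electronic energy above the minimum at the reactant end of the path at ωB97M-V/def2-TZVP//B3LYP-D3(BJ)/def2-SVP in the gas phase came out 12.5 kcal/mol too low.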